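`C1C[C@@H:5]([O:4][CH:6]=[O:9])[CH2:1]C1`

I start with the ring of six reacting atoms: C1, H1, O9, C6, O4, C5. My reactant is `C1C[C@@H:5]([O:4][CH:6]=[O:9])[CH2:1]C1`, a formate ester on a cyclopentane ring. C5 carries O4. O4 is bonded to C6. C6 carries O9 as a double bond. C1 sits next to C5 and holds H1.

Now I move the bonds around that ring. H1-O9 forms. H1-C1 breaks. C5-O4 breaks. C1-C5 rises to a double bond. O4-C6 rises to a double bond. C6-O9 drops to a single bond. What leaves is `O=CO`, and what stays is `C1=CCCC1`. One saddle point, two products.

How high is the climb? And which number do I mean when I say "the barrier"? I fix a convention before anything else: the level is ωB97M-V/def2-TZVP//B3LYP-D3(BJ)/def2-SVP in the gas phase and the energies are given in electronic energy, unless something else is named; a barrier is counted from the reactant at its lowest located minimum.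

With that fixed, the calculation finds a barrier of 47.0 kcal/mol in electronic energy above the reactant at its lowest located minimum at ωB97M-V/def2-TZVP//B3LYP-D3(BJ)/def2-SVP in the gas phase. That is my reference.

Next I change the kind of energy. With the vibrational ground level included I get a barrier of 42.4 kcal/mol in electronic energy with zero-point energy above the reactant at its lowest located minimum at ωB97M-V/def2-TZVP//B3LYP-D3(BJ)/def2-SVP in the gas phase. As for the correction itself, going from electronic energy to electronic energy with zero-point energy at B3LYP-D3(BJ)/def2-SVP in the gas phase lowers the barrier, counted from the reactant at its lowest located minimum, by 4.6 kcal/mol.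

The enthalpy of activation is the enthalpy of the saddle point minus that of the reactant, thermal terms included. For this step it comes out as a barrier of 42.2 kcal/mol in enthalpy above the reactant at its lowest located minimum at ωB97M-V/def2-TZVP//B3LYP-D3(BJ)/def2-SVP in the gas phase. On the geometry's own footing, going from electronic energy to enthalpy at B3LYP-D3(BJ)/def2-SVP in the gas phase lowers the barrier, counted from the reactant at its lowest located minimum, by 4.8 kcal/mol.

Then free energy. The harmonic treatment yields a barrier of 44.2 kcal/mol in free energy (harmonic, 1 atm) above the reactant at its lowest located minimum at ωB97M-V/def2-TZVP//B3LYP-D3(BJ)/def2-SVP in the gas phase. What happens if the low modes are handled after Grimme? Computed that way, the step has a barrier of 43.1 kcal/mol in free energy (low modes after Grimme, 1 atm) above the reactant at its lowest located minimum at ωB97M-V/def2-TZVP//B3LYP-D3(BJ)/def2-SVP in the gas phase. What about the other standard state? There I read a barrier of 43.1 kcal/mol in free energy (low modes after Grimme, 1 M) above the reactant at its lowest located minimum at ωB97M-V/def2-TZVP//B3LYP-D3(BJ)/def2-SVP in the gas phase.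

Now I keep the geometries and swap the level. Side by side, the barrier in electronic energy above the reactant at its lowest located minimum in the gas phase, always with the saddle point and the minima on both sides as optimised at B3LYP-D3(BJ)/def2-SVP, comes to 42.4 kcal/mol at B3LYP-D3(BJ)/def2-SVP, 49.3 kcal/mol at M06-2X/6-311+G(d,p), 52.9 kcal/mol at M06-2X/6-31G(d), 49.4 kcal/mol at M06-2X/def2-TZVP and 47.0 kcal/mol at ωB97M-V/def2-TZVP. I take the shifts against the geometry's own level one by one. To begin, in electronic energy in the gas phase, the change from B3LYP-D3(BJ)/def2-SVP to M06-2X/6-31G(d)//B3LYP-D3(BJ)/def2-SVP raises the barrier, counted from the reactant at its lowest located minimum, by 10.5 kcal/mol. With the next basis, in electronic energy in the gas phase, the change from B3LYP-D3(BJ)/def2-SVP to M06-2X/6-311+G(d,p)//B3LYP-D3(BJ)/def2-SVP raises the barrier, counted from the reactant at its lowest located minimum, by 6.9 kcal/mol. And for the third, in electronic energy in the gas phase, the change from B3LYP-D3(BJ)/def2-SVP to M06-2X/def2-TZVP//B3LYP-D3(BJ)/def2-SVP raises the barrier, counted from the reactant at its lowest located minimum, by 7.0 kcal/mol.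

The medium remains. What does a continuum around the molecule do to the climb? For one toluene model, going from the gas phase to a conductor-like polarizable continuum model of toluene at B3LYP-D3(BJ)/def2-SVP, in electronic energy, moves the barrier, counted from the reactant at its lowest located minimum, by 0.6 kcal/mol, which counts as about the same. For the other toluene model, going from the gas phase to the SMD (solvation model based on density) continuum model of toluene at B3LYP-D3(BJ)/def2-SVP, in electronic energy, moves the barrier, counted from the reactant at its lowest located minimum, by 0.3 kcal/mol, which counts as about the same. For acetonitrile, going from the gas phase to the SMD (solvation model based on density) continuum model of acetonitrile at B3LYP-D3(BJ)/def2-SVP, in electronic energy, moves the barrier, counted from the reactant at its lowest located minimum, by 0.8 kcal/mol, which counts as about the same.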